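`CC[C@@:8]1(c2ccco2)[CH2:3][C:2](=O)[O:5]1`

C8 carries an ethyl group and a furan ring, attached through the ring carbon next to the furan oxygen, and it has no hydrogen of its own. Its other two bonds go to the methylene carbon C3 and to the ring oxygen O5. C3 is joined to the carbonyl carbon C2, and C2 closes back to O5, so the drawn reactant is a four-membered lactone with C8 as its one stereocentre. The carbonyl oxygen outside the ring bears no label and is bonded to C2.

The reaction as drawn is `CC[C@@:8]1(c2ccco2)[CH2:3][C:2](=O)[O:5]1>>CC[C:8](c1ccco1)=[CH2:3].O=[C:2]=[O:5]`.

Reading the two sides against each other: on the right stand an alkene and carbon dioxide, and the count of heavy atoms is unchanged. Nothing enters and nothing is left over, so the ring has to come apart. Which ring bonds go? C3 and C8 end up in the alkene, C2 and O5 in carbon dioxide, so the bonds lost are the ones linking these two pairs: C3-C2 and C8-O5. These two stand opposite each other in the ring and share no atom. The other two ring bonds stay. C3-C8 rises to a double bond, which gives the methylene end of the alkene. O5-C2 rises to a double bond, and with the carbonyl group on C2 that makes carbon dioxide. So one ring splits across into two fragments in the same step, and no new bond joins atoms that were apart in the reactant.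

C8 ends with three neighbours: the ethyl group, the furan ring and C3. Its stereocentre is gone. The new double bond stands directly on the furan ring, so the alkene in `C=C(CC)c1ccco1` is conjugated with the two furan double bonds. None of the bonds inside the ethyl group or the furan ring changes as drawn.

How high is the pass between the lactone and the two fragments?

Energies are electronic, at B3LYP-D3(BJ)/def2-SVP; the barrier is counted from the minimum at the reactant end of the path; each number in a solvent rests on single points at the gas-phase geometries and is set against the gas phase; 0.5 kcal/mol or less counts as about the same.

The calculation finds a barrier of 24.4 kcal/mol in the gas phase for this cleavage.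

For acetonitrile, the conductor-like model lowers the barrier by 8.0 kcal/mol; SMD lowers it by 6.7 kcal/mol.

For toluene, the conductor-like model lowers the barrier by 4.1 kcal/mol; SMD lowers it by 3.2 kcal/mol.

Acetonitrile leaves the barrier 3.9 kcal/mol below where toluene leaves it, both in the conductor-like model.

By charge is meant the IAO charge.

The labelled atoms are the lactone ring atoms C8, C3, C2 and O5, and at them C3-C2 and C8-O5 break, C3-C8 rises to a double bond and O5-C2 rises to a double bond.

The labelled atoms bear 0.22 e more charge, whatever its sign, at the transition state than at the reactant end of the path.

Take 100 steps computed alike whose labelled atoms bear over 0.10 e more charge, signs aside, at the transition state: acetonitrile in the conductor-like model lowers the barrier in 64 of them, leaves it about the same in 20 and raises it in 16; this step is among the 64 with the lower barrier; in SMD acetonitrile lowers this step's barrier. B3LYP-D3(BJ)/def2-SVP puts this step's gas-phase barrier too low: on the same geometries ωB97M-V/def2-TZVP gives 32.6 kcal/mol.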